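`C[C@@H:2]1[CH2:8][C:1]([N+](=O)[O-])=[N:7]1>>C/[CH:2]=[N:7]\[C:1]([N+](=O)[O-])=[CH2:8]`

`C[C@@H:2]1[CH2:8][C:1](c2c(F)c(F)c(F)c(F)c2F)=[N:7]1>>C/[CH:2]=[N:7]\[C:1](c1c(F)c(F)c(F)c(F)c1F)=[CH2:8]`

As drawn, from left to right, either reaction is a four-electron ring opening of a 1-azetine.

The nitro member and the pentafluorophenyl member share one skeleton: each reactant holds a four-membered ring of one nitrogen atom and three carbon atoms. Around that ring, C1 is double-bonded to N7, N7 is bonded to C2, C2 to C8, and C8 back to C1. C2 is a stereocentre carrying a methyl group and a hydrogen atom; C8 is a methylene carbon. In both reactions C8-C2 breaks, and no bond appears between atoms that were unconnected. C8-C1 rises to a double bond, N7-C2 rises to a double bond, and C1-N7 drops to a single bond. Each product is an open chain with two double bonds joined through C1-N7, with a methylene end at C8 and the methyl group at the other end, on C2, which is no longer a stereocentre. The one group that differs stands on C1: the nitro member carries a nitro group, attached through its nitrogen atom, and the pentafluorophenyl member a pentafluorophenyl group, attached through a ring carbon, with a fluorine atom on each of the other five ring carbons. C1 is neither end of the breaking bond; it is bonded directly to C8, which is one end, and it stands in both C8-C1 and C1-N7. The group stays on C1 in the product.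

The energies in both media rest on the geometries optimised in the gas phase; electronic energy and the level B3LYP-D3(BJ)/def2-SVP apply to every barrier here; gaps of 1.0 kcal/mol or less are left uncalled; either member's barrier starts from the reactant at its lowest located minimum.

In the gas phase the calculation gives 36.9 kcal/mol for the nitro member and 38.8 kcal/mol for the pentafluorophenyl member: the nitro member has the lower barrier, by 1.9 kcal/mol.

In a conductor-like polarizable continuum model of acetonitrile, the nitro member has a barrier of 36.5 kcal/mol and the pentafluorophenyl member one of 39.1 kcal/mol; the gap is 2.6 kcal/mol, and the lower barrier is the nitro member's.

With the change of medium the nitro member's barrier moves by -0.4 kcal/mol and the pentafluorophenyl member's by +0.3 kcal/mol; the gap, the pentafluorophenyl member's barrier less the nitro member's, goes from +1.9 kcal/mol to +2.6 kcal/mol: a move of 0.7 kcal/mol.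

Across 399 counted pairs of 336 reactions in this class, the sizes of the moves have these medians: 0.4 kcal/mol for a barrier, 0.4 kcal/mol for a gap; for eight of ten gaps the move is 0.9 kcal/mol or less; counted over the 266 pairs whose gap is called in the gas phase: the same order in the conductor-like model of acetonitrile in 248, the other order in none, too close to call in 18; this pair is among those counted.

If a further pair of this class is in question, take the gap in the gas phase as the estimate of the gap in the conductor-like model of acetonitrile, usually to within 0.9 kcal/mol; a barrier by itself moves by 0.4 kcal/mol in the median, no further than a gap (0.4 kcal/mol); these numbers leave aside how near the continuum model comes to the truth.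

The gap of this pair moves by 0.7 kcal/mol, which lies within the 0.9 kcal/mol that covers eight cases of ten; the nitro member has the lower barrier in the gas phase and in the conductor-like model of acetonitrile alike: the order holds.

How often such an estimate holds was counted on some computed cases of the class; for further cases it may hold less often.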